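Two bonds change in `n1c(N2CCN(C)CC2)c([c:4](nc1N)[Cl:7])SC.C[NH:6]C>>c1(SC)[c:4]([NH+:6](C)C)nc(N)nc1N1CCN(C)CC1.[Cl-:7]`: C4-N6 forms and C4-Cl7 breaks. What happens here is an attack of a neutral amine on a chlorine-bearing heteroaryl carbon. C4 is part of a six-membered ring that holds two nitrogens. One of those nitrogens is bonded to C4, and the ring carbon on the other side of C4 bears the methylsulfanyl group. The next ring carbon carries a piperazine nitrogen, and an amino group stands on the carbon between the two ring nitrogens. N6 bears two methyl groups and one hydrogen. It keeps that hydrogen in the product, where it has a formal positive charge beside a chloride ion.

What has to be known? The geometry at the saddle point, the direction of any charge shift and the height of the barrier. How long is C4-Cl7 on the reactant side? The calculation finds C4-Cl7 of length 1.74 Å at the path's start. And at the saddle point? The optimised structure has 1.83 Å for C4-N6 and 1.84 Å for C4-Cl7 in the transition structure. The comparison for the new bond is C4-N6 at 1.47 Å at the path's product end.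

Do lengths alone say how much of each bond is present? A sceptic asks for bond orders as well. GFN2-xTB yielded charges and Wiberg bond orders. The saddle point has a bond order of 0.46 for C4-N6 at the saddle and a bond order of 0.84 for C4-Cl7.

Which way has charge moved between the partners? The dimethylamine has given up charge at the transition state, and the substrate has taken up charge at the saddle point.

How high is the step, and where does it finish? Barriers count from the partners' complex, as gas-phase free energy (low modes treated after Grimme, at 298 K and 1 atm), where nothing else is named. A neural network potential named OrbMol v2 gave both geometries and energies. This step has a 20.1 kcal/mol barrier. Its balance is a reaction energy of -9.1 kcal/mol, between the two end minima, with the products together as an ion pair. The path started from one starting conformer. The potential aims to copy ωB97M-V/def2-TZVPD. To agree with DFT on similar steps, the energy of the saddle point was lowered by three tenths of a kcal/mol.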